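Each of the two ring carbons of the reactant carries a group outside the ring, as the structures show: `O=[c:9]1[o:7][c:3](-c2ccc(-c3ccccc3)s2)[n:6][s:8]1>>O=[C:9]=[O:7].c1ccc(-c2ccc([C:3]#[N+:6][S-:8])s2)cc1`. The step drawn here, read from left to right, is a loss of carbon dioxide from a 1,3,4-oxathiazol-2-one to a nitrile sulfide. The reactant is a five-membered ring that runs from C3 through N6, S8 and C9 to O7 and back to C3. C3 stands between O7 and N6, and its third neighbour is a thiophene ring, joined through a carbon next to the thiophene sulfur. The other carbon next to that sulfur bears a phenyl group. C9 stands between O7 and S8 and carries the carbonyl oxygen. No hydrogen stands on any of the five ring atoms, and the reactant bears no formal charge. Two bonds of the ring break: C3-O7 and S8-C9. These two breaks cut the ring into a fragment of C9 with both oxygens and a fragment of C3, N6 and S8. The fragment with the two oxygens is carbon dioxide, in which C9-O7 rises to a double bond, and C9 now bears the two oxygens alone. The other fragment is the nitrile sulfide: C3-N6 is drawn as a triple bond, C3 keeps the thiophene ring, N6 bears a formal positive charge, and S8, now terminal and bonded to N6 alone, bears a formal negative charge. The thiophene and phenyl rings are drawn alike on both sides of the arrow. Geometries from B3LYP-D3(BJ)/def2-SVP; on them electronic energies in the gas phase, barriers from the reactant at its lowest located minimum. At B3LYP/def2-SVP this step's barrier is 33.9 kcal/mol, at B3LYP-D3(BJ)/def2-SVP 33.7 kcal/mol: a move by -0.2 kcal/mol. That move has a median of -0.2 kcal/mol in its class (170 steps computed alike) and runs from -0.4 kcal/mol to -0.1 kcal/mol in eight of ten: this step lies inside that span. The class's median move, -0.2 kcal/mol, is small: what counts on a next step of this class computed alike is the allowance: the barrier at B3LYP/def2-SVP with the median added came within 0.2 kcal/mol of the barrier at B3LYP-D3(BJ)/def2-SVP in eight of ten or more of these steps. On this step itself 33.9 kcal/mol with the median added gives 33.7 kcal/mol, 0.0 kcal/mol from the 33.7 kcal/mol at B3LYP-D3(BJ)/def2-SVP: within that allowance; without the median added the miss is 0.2 kcal/mol; this step is itself among the 170 steps counted. B3LYP-D3(BJ)/def2-SVP puts this step's barrier too low: on the same geometries ωB97M-V/def2-TZVP gives 41.9 kcal/mol.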